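What sits on the reacting atoms? You have two molecules to read. In `CC/[CH:8]=[N+:6](/C)[CH2-:1]`, C8 carries an ethyl group and a hydrogen, N6 carries a methyl group and the formal plus charge, and C1 is a methylene end with the formal minus charge. In `CO[C:4](C)=[CH2:2]`, C4 carries a methoxy group and a methyl group, and C2 is a methylene end. Now put them side by side: `CC/[CH:8]=[N+:6](/C)[CH2-:1].CO[C:4](C)=[CH2:2]>>CC[C@H:8]1[N:6](C)[CH2:1][CH2:2][C@:4]1(C)OC`. As drawn, from left to right, this step is a 1,3-dipolar cycloaddition of an azomethine ylide to an alkene.

What has to change? Two bonds form, C8-C4 and C1-C2. C8-N6 drops to a single bond, and C4-C2 drops to a single bond. The product `CC[C@H:8]1[N:6](C)[CH2:1][CH2:2][C@:4]1(C)OC` holds a ring of five atoms: N6, C1, C2, C4 and C8. The saddle point on this path is the exo one, and there the reacting atoms form a ring of five atoms.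

So you have some questions to put to this saddle point. How high is the barrier? What becomes of that number on other levels, with the geometries left alone? And where does the step end?

You need the convention before any number: energies are given in electronic energy at ωB97M-V/def2-TZVP//B3LYP-D3(BJ)/def2-SVP in the gas phase and a barrier is counted from the separated molecules, unless something else is named. How high, then? The calculation gives a barrier of 9.7 kcal/mol at ωB97M-V/def2-TZVP//B3LYP-D3(BJ)/def2-SVP in the gas phase, in electronic energy, above the separated molecules.

What about the other levels? With the saddle point and the minima on both sides kept as optimised at B3LYP-D3(BJ)/def2-SVP, the barrier in electronic energy above the separated molecules in the gas phase comes to 5.6 kcal/mol at B3LYP-D3(BJ)/def2-SVP, 4.5 kcal/mol at M06-2X/6-31G(d), 9.9 kcal/mol at M06-2X/def2-TZVP, 9.4 kcal/mol at PBE0-D3(BJ)/def2-TZVP and 9.7 kcal/mol at ωB97M-V/def2-TZVP.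

Which way does each one move, measured against the level of the geometry itself? Take them one at a time. Going from B3LYP-D3(BJ)/def2-SVP to M06-2X/6-31G(d)//B3LYP-D3(BJ)/def2-SVP, in electronic energy in the gas phase, lowers the barrier, counted from the separated molecules, by 1.1 kcal/mol. Next, going from B3LYP-D3(BJ)/def2-SVP to M06-2X/def2-TZVP//B3LYP-D3(BJ)/def2-SVP, in electronic energy in the gas phase, raises the barrier, counted from the separated molecules, by 4.3 kcal/mol. And for the last one, going from B3LYP-D3(BJ)/def2-SVP to PBE0-D3(BJ)/def2-TZVP//B3LYP-D3(BJ)/def2-SVP, in electronic energy in the gas phase, raises the barrier, counted from the separated molecules, by 3.8 kcal/mol.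

Where does the step lead? The path ends with a -58.0 kcal/mol reaction energy at B3LYP-D3(BJ)/def2-SVP in the gas phase, in electronic energy, between the minima at the two ends of the path. The calculation also has a -65.1 kcal/mol reaction energy at ωB97M-V/def2-TZVP//B3LYP-D3(BJ)/def2-SVP in the gas phase, in electronic energy, between the minima at the two ends of the path. Endo and exo go by the alkene's methyl group here, and not by its ether group.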